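In `C[C:8](=[C:6]=N)/[CH:2]=[CH:4]\C` the chain of reacting carbons runs C4, C2, C8, C6. C4 is an alkene carbon that carries one hydrogen and one methyl group. C2 carries only hydrogen. C8 bears the second methyl group and is joined by a double bond to C6, and C6 in turn is joined by a double bond to a nitrogen that carries one hydrogen. Across the C2-C4 double bond the methyl group on C4 and the carbon C8 stand on the same side. The product `[H]/N=[C:6]1\[C:8](C)=[CH:2][CH:4]1C` is a ring of four carbons with the nitrogen outside it. To get there, C4-C6 forms. C8-C6 drops to a single bond, C8-C2 rises to a double bond, and C2-C4 drops to a single bond. The double bond from C6 to nitrogen is drawn on both sides of the arrow.

The forecaster reasoned that only one new single bond is made and that the double bonds would shift along with it. It therefore expected no intermediate and a path in one stage through one transition state. For the height of the barrier, the forecaster thought that closures of this type would start from a middling value. It expected the methyl group on C4, lying on the inner side of the chain, to get in the way of C6 and to add to the cost. As to position, the forecaster argued that the cumulated end and the C4 terminus would both have to be distorted while the step as a whole should release energy. It concluded that the transition state should come at a partly made C4-C6 bond, neither early nor late.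

The conventions come next: the level is B3LYP-D3(BJ)/def2-SVP in the gas phase and the energies are given in electronic energy, unless something else is named; a barrier is counted from the minimum at the reactant end of the path. For the bonds, by bond order is meant the Wiberg bond order in the IAO basis, by charge the IAO charge. The quantity to watch along the path is the distance between the two ends of the chain. Near the reactant end, at 3% of the stretch of the path in which the bonds change the electronic energy at B3LYP-D3(BJ)/def2-SVP in the gas phase is 20.6 kcal/mol above the minimum at the reactant end of the path, with C4-C6 at 2.48 Å (bond order 0.12). What remains to be asked is where the top of the profile lies. The calculation gives a 36.8 kcal/mol barrier in electronic energy above the minimum at the reactant end of the path at B3LYP-D3(BJ)/def2-SVP in the gas phase, and beside it a 37.7 kcal/mol barrier in electronic energy above the minimum at the reactant end of the path at ωB97M-V/def2-TZVP//B3LYP-D3(BJ)/def2-SVP in the gas phase. On the height: the blind forecast of 30.0 kcal/mol for the barrier in electronic energy above the minimum at the reactant end of the path at B3LYP-D3(BJ)/def2-SVP in the gas phase came out 6.8 kcal/mol too low. Along the stretch, the transition state comes at 45% of the stretch of the path in which the bonds change. Just past the top the new bond is the thing to look at again: at 50% of the stretch of the path in which the bonds change the electronic energy at B3LYP-D3(BJ)/def2-SVP in the gas phase is 36.3 kcal/mol above the minimum at the reactant end of the path, with C4-C6 at 2.08 Å (bond order 0.51). On the position: the blind forecast that the transition state would be central holds: judged by how far the bond changes have come, the transition state is central. On the shape of the path: the forecast that the path would run in one stage holds: the path has a single stage.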